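`O=[C:2]1[CH:8]=[C:7](c2ccccc2)[C@H:5]1C(F)(F)F>>O=[C:2]=[CH:8]/[C:7](c1ccccc1)=[CH:5]/C(F)(F)F`

`O=[C:2]1[CH:8]=[C:7](c2ccccc2)[C@H:5]1C1OCCO1>>O=[C:2]=[CH:8]/[C:7](c1ccccc1)=[CH:5]/C1OCCO1`

As drawn, from left to right, either reaction is an electrocyclic ring opening of a cyclobutenone to a vinylketene.

One swap separates the two structures: C5 carries a trifluoromethyl group in the trifluoromethyl member and a 1,3-dioxolan-2-yl group in the 1,3-dioxolan-2-yl member, and everything else is drawn identically. Note to self on the skeleton: each reactant is a cyclobutenone, a four-membered carbon ring with a ketone and one ring double bond. Going round by labels, C2 is the ketone carbon, C8 carries a hydrogen, C7 carries a phenyl ring, and C5 carries a hydrogen plus the varied group and is bonded back to C2. The bond changes are the same for both members. C2-C5 breaks, which opens the ring, and no new bond forms between separate atoms. In the drawing, C2-C8 rises to a double bond, C7-C5 rises to a double bond, and C8-C7 drops to a single bond. The varied group sits directly on C5, one of the two atoms of the breaking bond. The trifluoromethyl group is a carbon bearing three fluorines. The 1,3-dioxolan-2-yl group is a saturated five-membered ring with two oxygens, attached through the carbon between them. Each product is an open-chain vinylketene: the oxygen, C2 and C8 make up the ketene unit, C7 keeps the phenyl ring, and C5 keeps its hydrogen and the varied group at the end of the new alkene.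

Which barrier is the lower is said only for gaps over 1.0 kcal/mol; for either member a barrier is the height above the reactant at its lowest located minimum; the geometries come from B3LYP-D3(BJ)/def2-SVP for both levels; the kind of energy and the medium stay the same throughout: electronic energy, in the gas phase.

At M06-2X/def2-TZVP one finds a barrier of 25.8 kcal/mol for the trifluoromethyl member and of 27.9 kcal/mol for the 1,3-dioxolan-2-yl member: the two lie 2.1 kcal/mol apart, and the trifluoromethyl member has the lower barrier.

The trifluoromethyl member's barrier stands at 26.1 kcal/mol and the 1,3-dioxolan-2-yl member's at 28.6 kcal/mol at ωB97M-V/def2-TZVP: the trifluoromethyl member has the lower one, by 2.5 kcal/mol.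

Between M06-2X/def2-TZVP and ωB97M-V/def2-TZVP the two barriers move by +0.3 kcal/mol (the trifluoromethyl member) and +0.7 kcal/mol (the 1,3-dioxolan-2-yl member); taken as the 1,3-dioxolan-2-yl member's barrier less the trifluoromethyl member's, the gap is +2.1 kcal/mol at M06-2X/def2-TZVP and +2.5 kcal/mol at ωB97M-V/def2-TZVP, a move of 0.4 kcal/mol.

Across 350 counted pairs of 307 reactions in this class, 0.8 kcal/mol is the median size of a barrier's move and 0.2 kcal/mol that of a gap's; eight of ten gaps move by 0.4 kcal/mol or less; 223 of the pairs have a gap that is called at M06-2X/def2-TZVP: at ωB97M-V/def2-TZVP the order is kept in 205 of these, turned round in none and too close to call in 18; this pair is one of those counted.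

Should a further pair of this class come up, take the gap at M06-2X/def2-TZVP as the estimate of the gap at ωB97M-V/def2-TZVP, usually to within 0.4 kcal/mol; a single barrier is another matter: its median move, 0.8 kcal/mol, is at least twice the gap's, 0.2 kcal/mol; what is counted is how the change of level carries through a pair, not the error of either level.

This pair's own move of the gap, 0.4 kcal/mol, lies within the 0.4 kcal/mol of eight in ten; and the order stands: the lower barrier is the trifluoromethyl member's at M06-2X/def2-TZVP and at ωB97M-V/def2-TZVP.

How often such an estimate holds was counted on some computed cases of the class; for further cases it may hold less often.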